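`CN(C)C(=O)[CH:7]=[N+:5]=[N-:4].CCO[C:2]#[CH:1]`

A ring of five atoms, C7, N5, N4, C1 and C2, carries the bond changes of `CN(C)C(=O)[CH:7]=[N+:5]=[N-:4].CCO[C:2]#[CH:1]>>CCO[C:2]1=[CH:1][N:4]=[N:5][C@@H:7]1C(=O)N(C)C`. The step drawn here, read from left to right, is a 1,3-dipolar cycloaddition of a diazo compound to an alkyne. C7 bears the dimethylamide group and one hydrogen, and C2 bears the ethoxy group. Two bonds form, C7-C2 and N4-C1. C7-N5 drops to a single bond, and C2-C1 goes from a triple to a double bond. The formal charges on N5 and N4 are gone in the product. How high does this ring of atoms lie above the two starting molecules? And how many values can that height take for one and the same saddle point?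

The answer needs a convention: unless something else is named, an energy here is an electronic energy at ωB97M-V/def2-TZVP on geometries from B3LYP-D3(BJ)/def2-SVP in the gas phase and a barrier is counted from the separated molecules. On that convention the calculation places a 17.7 kcal/mol barrier at ωB97M-V/def2-TZVP//B3LYP-D3(BJ)/def2-SVP in the gas phase, in electronic energy, above the separated molecules. The first correction gives an 18.6 kcal/mol barrier at ωB97M-V/def2-TZVP//B3LYP-D3(BJ)/def2-SVP in the gas phase, in electronic energy with zero-point energy, above the separated molecules. The next kind of energy stands at an 18.2 kcal/mol barrier at ωB97M-V/def2-TZVP//B3LYP-D3(BJ)/def2-SVP in the gas phase, in enthalpy, above the separated molecules. The free energy of activation is the difference in Gibbs free energy between the transition state and the reactants in their standard state. For this saddle point the calculation arrives at a 31.1 kcal/mol barrier at ωB97M-V/def2-TZVP//B3LYP-D3(BJ)/def2-SVP in the gas phase, in free energy (harmonic, 1 atm), above the separated molecules. A different treatment of the low modes brings a 32.2 kcal/mol barrier at ωB97M-V/def2-TZVP//B3LYP-D3(BJ)/def2-SVP in the gas phase, in free energy (low modes after Grimme, 1 atm), above the separated molecules. A change of standard state brings a 29.2 kcal/mol barrier at ωB97M-V/def2-TZVP//B3LYP-D3(BJ)/def2-SVP in the gas phase, in free energy (harmonic, 1 M), above the separated molecules, and with the low-mode treatment as well, a 30.3 kcal/mol barrier at ωB97M-V/def2-TZVP//B3LYP-D3(BJ)/def2-SVP in the gas phase, in free energy (low modes after Grimme, 1 M), above the separated molecules.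

What happens when the geometries stay and the method changes? Turning to the level of theory, one set of structures, the saddle point and the minima on both sides as optimised at B3LYP-D3(BJ)/def2-SVP, gives a barrier in electronic energy above the separated molecules in the gas phase of 13.2 kcal/mol at B3LYP-D3(BJ)/def2-SVP, 20.3 kcal/mol at B3LYP/6-31G(d), 16.2 kcal/mol at PBE0-D3(BJ)/def2-TZVP and 17.7 kcal/mol at ωB97M-V/def2-TZVP. With B3LYP-D3(BJ)/def2-SVP as the reference, B3LYP/6-31G(d)//B3LYP-D3(BJ)/def2-SVP gives a barrier, counted from the separated molecules, that is 7.1 kcal/mol higher, in electronic energy in the gas phase. Likewise, with B3LYP-D3(BJ)/def2-SVP as the reference, PBE0-D3(BJ)/def2-TZVP//B3LYP-D3(BJ)/def2-SVP gives a barrier, counted from the separated molecules, that is 3.0 kcal/mol higher, in electronic energy in the gas phase.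

Continuum solvent enters last: the barrier, counted from the separated molecules, rises by 2.3 kcal/mol on the way from the gas phase into a conductor-like polarizable continuum model of acetonitrile, at B3LYP-D3(BJ)/def2-SVP, in electronic energy, and the barrier, counted from the separated molecules, rises by 1.5 kcal/mol on the way from the gas phase into the SMD (solvation model based on density) continuum model of acetonitrile, at B3LYP-D3(BJ)/def2-SVP, in electronic energy. A second solvent brings its own pair: the barrier, counted from the separated molecules, rises by 1.3 kcal/mol on the way from the gas phase into a conductor-like polarizable continuum model of toluene, at B3LYP-D3(BJ)/def2-SVP, in electronic energy, and the barrier, counted from the separated molecules, moves by 0.9 kcal/mol on the way from the gas phase into the SMD (solvation model based on density) continuum model of toluene, at B3LYP-D3(BJ)/def2-SVP, in electronic energy: the two values count as about the same.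

Where does the step lead? It has a reaction energy of -48.1 kcal/mol at ωB97M-V/def2-TZVP//B3LYP-D3(BJ)/def2-SVP in the gas phase, in electronic energy, between the minima at the two ends of the path. The path shows a reaction energy of -44.0 kcal/mol at B3LYP-D3(BJ)/def2-SVP in the gas phase, in electronic energy, between the minima at the two ends of the path.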